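`CN(C)C(=O)[C:5]([C:1](C)=[CH2:6])=[N+:9]=[N-:8]`

The bond to be made is C6-N8, and the drawing gives the other bond changes along with it: `CN(C)C(=O)[C:5]([C:1](C)=[CH2:6])=[N+:9]=[N-:8]>>CN(C)C(=O)[C:5]1=[C:1](C)[CH2:6][N:8]=[N:9]1`. Its left side is the open-chain reactant `[CH2:6]=[C:1](C)[C:5](=[N+:9]=[N-:8])C(=O)N(C)C`, and its right side is the five-membered ring `C[C:1]1=[C:5](C(=O)N(C)C)[N:9]=[N:8][CH2:6]1`. As drawn, from left to right, this step is a 1,5-electrocyclisation of a vinyldiazo compound to a 3H-pyrazole. In the reactant the chain runs C6, C1, C5, N9, N8, with C6 and N8 as its two ends. Those ends meet in the product, and the atoms of the chain make up the ring. C6-N8 is the new bond on the product side, joining the terminal nitrogen of the diazo group to the methylene end of the vinyl group. C6-C1 drops to a single bond. C1-C5 rises to a double bond, and C5-N9 drops to a single bond. No pair of atoms joined on the left comes apart on the right. The reactant is drawn with formal charges, plus on N9 and minus on N8, and the product is drawn with none. In the product N8 and N9 are a double-bonded pair. C6 bears two hydrogens on both sides. C5 carries the dimethylamide group through its carbonyl carbon, and C1 carries a methyl group. The geometries come from B3LYP-D3(BJ)/def2-SVP and stay the same at both levels; reaction energies are differences between the reactant and the product, each at its lowest located minimum; the energies are electronic, in the gas phase. For this step the calculation gives a reaction energy of -10.2 kcal/mol at M06-2X/def2-TZVP and of -14.0 kcal/mol at ωB97M-V/def2-TZVP: a shift of -3.8 kcal/mol. In this class, with 99 steps counted, the median shift is -3.8 kcal/mol and eight of ten fall between -4.5 kcal/mol and -3.5 kcal/mol; among those counted, this step lies inside that span. For a further step in this class, take 3.8 kcal/mol off the value at M06-2X/def2-TZVP, and the result estimates that step's reaction energy at ωB97M-V/def2-TZVP, give or take 0.7 kcal/mol, as far as that span reaches from the median; such a margin covers the move from one level to the other and says nothing of the error left at the second. On this step -10.2 kcal/mol less 3.8 kcal/mol gives -14.0 kcal/mol, which is the value computed at ωB97M-V/def2-TZVP to the tenth; taken over unchanged, the value at M06-2X/def2-TZVP would lie 3.8 kcal/mol from the one at ωB97M-V/def2-TZVP.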